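Reading the drawing `C/[N+:4]([CH2-:2])=[CH:7]\C#N.NC(=O)[CH:3]=[CH2:8]>>C[N:4]1[CH2:2][CH2:8][C@@H:3](C(N)=O)[C@H:7]1C#N`, the groups at the reacting atoms are plain to see: a cyano group on C7, a carbamoyl group on C3, a methyl group on N4, and only hydrogens on C2 and C8. The step drawn here, read from left to right, is a 1,3-dipolar cycloaddition of an azomethine ylide to an alkene. The ylide, `[CH2-:2]/[N+:4](C)=[CH:7]/C#N`, is an open chain of three atoms, C2, N4 and C7. C2 is a methylene end with a formal negative charge, N4 holds the formal positive charge and a double bond to C7, and C7 also carries one hydrogen. The alkene, `[CH2:8]=[CH:3]C(N)=O`, has its double bond between C3 and C8; C3 carries one hydrogen and C8 is a methylene end. The product, `C[N:4]1[CH2:2][CH2:8][C@@H:3](C(N)=O)[C@H:7]1C#N`, is a neutral molecule with one ring of five atoms, four carbons and one nitrogen. Two bonds are new on the product side: C7-C3 forms between the two substituted carbons, and C2-C8 forms between the two methylene ends. C3-C8 drops to a single bond, and the carbon-nitrogen double bond of the ylide is a single bond in the product. No bond breaks as drawn. C3 and C7 are both stereocentres in the product, each drawn with a defined configuration. Reaction energies are differences between the separate, relaxed molecules of the two sides; the geometries come from B3LYP-D3(BJ)/def2-SVP and stay the same at both levels; electronic energies in the gas phase are used throughout. This step's reaction energy reads -49.6 kcal/mol at B3LYP/def2-SVP and -58.1 kcal/mol at B3LYP-D3(BJ)/def2-SVP; that is a shift of -8.5 kcal/mol. For this class (449 counted steps), the shift has a median of -8.0 kcal/mol, eight of ten from -9.3 kcal/mol to -6.5 kcal/mol; this step, one of those counted, lies inside that span. On a further step of the class, the reaction energy at B3LYP-D3(BJ)/def2-SVP is estimated as the one at B3LYP/def2-SVP less 8.0 kcal/mol, usually to within 1.5 kcal/mol, as far as that span reaches from the median; what the margin covers is the shift's spread among the counted steps, not the error of either level. Applied to this step, the rule turns -49.6 kcal/mol into -57.6 kcal/mol (less 8.0 kcal/mol), where B3LYP-D3(BJ)/def2-SVP gives -58.1 kcal/mol; the two values lie 0.5 kcal/mol apart, inside the margin.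

How often such an estimate holds was counted on some computed cases of the class; for further cases it may hold less often.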